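`CC[S@+:5]([CH2:6][CH3:2])[CH-:7]c1ccncc1`

In each of the five sulfonium ylides of this series, the positively charged sulfur S5 carries two ethyl groups and is bonded to C7, the carbon that bears the formal negative charge. C7 carries one hydrogen and one further group, and that group is what varies from member to member. The ethyl group that reacts is numbered outward from the sulfur: C6 is bonded to S5, C2 is the terminal carbon, and H2 is one of the hydrogens on C2. The 4-pyridyl member serves as the example, drawn with its reacting atoms labelled: `CC[S@+:5]([CH2:6][CH3:2])[CH-:7]c1ccncc1>>[CH2:2]=[CH2:6].CC[S:5][CH2:7]c1ccncc1`.

Read across the arrow, H2 leaves C2 and ends up on C7, so H2-C2 breaks and H2-C7 forms. C6-S5 breaks as well, and C2-C6 rises to a double bond. The products are ethylene, `C=C`, and a neutral sulfide, here `CCSCc1ccncc1`. Every member uses the same labels for these atoms, and every member has the same ethyl group on sulfur.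

The variation sits directly on C7, the atom that takes up H2. The 4-pyridyl member has a ring nitrogen opposite the point where the ring joins C7. The 4-nitrophenyl member, `CC[S+:5]([CH-:7]c1ccc([N+](=O)[O-])cc1)[CH2:6][CH3:2]`, has a carbon ring with a nitro group at that opposite position. The tert-butyl member, `CC[S+:5]([CH-:7]C(C)(C)C)[CH2:6][CH3:2]`, has C7 bonded to a saturated carbon that bears three methyl groups. The pentafluorophenyl member, `CC[S+:5]([CH-:7]c1c(F)c(F)c(F)c(F)c1F)[CH2:6][CH3:2]`, has fluorine on all five free ring carbons, and the phenyl member, `CC[S+:5]([CH-:7]c1ccccc1)[CH2:6][CH3:2]`, has hydrogen on them. Grouped as drawn, four members carry a ring on C7 and one carries an open saturated group. Among the four, one ring is unsubstituted, two are changed at the position opposite C7, and one bears fluorine all round.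

The forecaster reasoned that C7 would act as an internal base. The forecaster argued that the barrier would depend on how basic that carbon was, and it reasoned that this basicity would depend on how well the group on C7 stabilised the negative charge in the reactant. A strongly stabilised ylide would have to give up that stabilisation on the way to the transition state, so its barrier should be high. A poorly stabilised ylide should react with little effort. The forecaster judged that the tert-butyl group would offer no delocalisation and that this ylide would have the lowest barrier. The phenyl group should delocalise the charge into the ring and place that member next. The ring nitrogen of the 4-pyridyl group should accept charge and place that member above phenyl. The five fluorines should stabilise the carbanion by inductive pull and place the pentafluorophenyl member higher still. The forecaster expected that the nitro group would combine delocalisation onto its oxygens with inductive withdrawal and give the 4-nitrophenyl member the highest barrier.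

Throughout the comparison of energies, barriers are counted from the reactant at its lowest located minimum; unless something else is named they are given in electronic energy, in the gas phase, at ωB97M-V/def2-TZVP//B3LYP-D3(BJ)/def2-SVP. The blind forecast that the barriers would rise in the order the tert-butyl member, the phenyl member, the 4-pyridyl member, the pentafluorophenyl member and the 4-nitrophenyl member does not hold: in rising order of the barrier in electronic energy above the reactant at its lowest located minimum at ωB97M-V/def2-TZVP//B3LYP-D3(BJ)/def2-SVP in the gas phase: the tert-butyl member, 17.1 kcal/mol; the phenyl member, 22.7 kcal/mol, and the pentafluorophenyl member, 23.1 kcal/mol, about the same; the 4-pyridyl member, 25.1 kcal/mol, and the 4-nitrophenyl member, 26.0 kcal/mol, about the same. Across the series the calculation gives a range of 8.9 kcal/mol between the lowest and the highest value of the barrier in electronic energy above the reactant at its lowest located minimum at ωB97M-V/def2-TZVP//B3LYP-D3(BJ)/def2-SVP in the gas phase in the series. Beside that spread stands a range of 7.7 kcal/mol between the lowest and the highest value of the barrier in electronic energy above the reactant at its lowest located minimum at B3LYP-D3(BJ)/def2-SVP in the gas phase in the series.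

Now the overall step, from each ylide to its two products. In rising order of the reaction energy in electronic energy between the separate, relaxed molecules of the two sides at ωB97M-V/def2-TZVP//B3LYP-D3(BJ)/def2-SVP in the gas phase: the tert-butyl member, -28.5 kcal/mol; the phenyl member, -20.8 kcal/mol; the pentafluorophenyl member, -18.3 kcal/mol; the 4-pyridyl member, -16.3 kcal/mol; the 4-nitrophenyl member, -15.1 kcal/mol. Does the reaction energy go along with the barrier here? Among the five members, in every pair that differs in both, the lower barrier in electronic energy above the reactant at its lowest located minimum at ωB97M-V/def2-TZVP//B3LYP-D3(BJ)/def2-SVP in the gas phase goes with the lower reaction energy between the separate, relaxed molecules of the two sides.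

The next question concerns the structures at the transition state. In what comes next, bond orders are Wiberg bond orders in the IAO basis, at B3LYP-D3(BJ)/def2-SVP. One overall measure opens the comparison, the mean over the bonds that change. In rising order of the mean share of their change in bond order that the forming and breaking bonds have made at the transition state: the tert-butyl member, 33%; the phenyl member, 39%, and the pentafluorophenyl member, 40%, and the 4-pyridyl member, 41%, and the 4-nitrophenyl member, 43%, about the same. In the calculation, the transition state of the tert-butyl member is early, and the transition state of the phenyl member is early. The transition state of the 4-pyridyl member is central, the transition state of the pentafluorophenyl member is central, and the transition state of the 4-nitrophenyl member is central.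

Inside the tert-butyl member, the drawn bonds H2-C7, H2-C2 and C6-S5 can be taken one at a time. H2-C7 has covered 27% of the way to its product bond order at the transition state of the tert-butyl member, H2-C2 has covered 28% of the way to its product bond order, and C6-S5 has covered 45% of the way to its product bond order. At the transition state of the tert-butyl member, H2-C7 is less advanced than C6-S5, and at the transition state of the tert-butyl member, H2-C2 and H2-C7 are about equally far along. The optimised structure has H2-C2 at 1.22 Å at the transition state of the tert-butyl member.

The 4-nitrophenyl member offers a second case with the same three bonds. H2-C7 has covered 33% of the way to its product bond order at the transition state of the 4-nitrophenyl member, H2-C2 has covered 36% of the way to its product bond order, and C6-S5 has covered 59% of the way to its product bond order. C6-S5 is further along than H2-C7 at the transition state of the 4-nitrophenyl member, and its optimised structure has H2-C2 at 1.26 Å at the transition state of the 4-nitrophenyl member.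

How evenly do the bonds change across the five? The calculation assigns a synchronicity of 0.83 at the transition state of the tert-butyl member and a synchronicity of 0.85 at the transition state of the pentafluorophenyl member. Beside these stand a synchronicity of 0.81 at the transition state of the 4-pyridyl member, a synchronicity of 0.81 at the transition state of the 4-nitrophenyl member and a synchronicity of 0.79 at the transition state of the phenyl member.

For C6-S5, three members remain to be stated. C6-S5 has covered 53% of the way to its product bond order at the transition state of the pentafluorophenyl member, C6-S5 has covered 56% of the way to its product bond order at the transition state of the phenyl member, and C6-S5 has covered 57% of the way to its product bond order at the transition state of the 4-pyridyl member. Does the share of its change made by C6-S5 go along with the barrier here? Among the five members, in every pair that differs in both, the lower barrier in electronic energy above the reactant at its lowest located minimum at ωB97M-V/def2-TZVP//B3LYP-D3(BJ)/def2-SVP in the gas phase goes with the smaller share of its change in bond order that C6-S5 has made at the transition state; in three further pairs the barrier differs though that share does not.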